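`C[CH2:8][CH2:9][N:1](N)C(N)=O`

What sits at the reacting atoms? N1 carries three groups: an amino group, a carbamoyl group and a propyl chain, which is attached through C9. C9 bears two hydrogens, H9 among them. C8, the next carbon along the chain, bears two hydrogens and a methyl group.

Which reaction is this? As drawn, it is `C[CH2:8][CH2:9][N:1](N)C(N)=O>>[H]/[C-:9]=[N+:1](\N)C(N)=O.C[CH3:8]`.

The class of this step gathers steps that start from one molecule, drawn from two public data sets and recomputed at one level, in each of which, as here, a carbon-hydrogen bond forms, a carbon-carbon bond breaks, a carbon-hydrogen bond breaks and a carbon-nitrogen single bond becomes a double bond.

For the class it counts which bonds change and which of them share an atom, nothing else in the molecule; no member has more than 10 non-hydrogen atoms.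

Which bonds break? Two bonds break, both at C9. C9-C8 breaks, which takes the ethyl part of the chain off the molecule, and C9-H9 breaks as well.

Which bonds are new? C8-H9 forms, joining the hydrogen that C9 bore to the carbon that C9 was bonded to. C9-N1 rises to a double bond.

What shape do the reacting atoms take at the saddle point? C8, C9 and H9 form a ring there, and N1 lies outside it.

What comes out of the step? One molecule gives two. One product is ethane, in which C8 now bears the former H9 in the place that C9 held. In the other, C9 bears one hydrogen and a negative formal charge, and it is doubly bonded to N1, which bears a positive formal charge.

The two barriers are taken from the minimum at the reactant end of the path; one level serves throughout, B3LYP-D3(BJ)/def2-SVP in the gas phase, for geometries and harmonic frequencies too; in this class one molecule passes through the saddle point.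

A barrier with zero-point energy is the electronic barrier plus the change in the energy that vibrations retain at absolute zero.

The electronic barrier of this step, 74.5 kcal/mol, becomes 69.4 kcal/mol with zero-point energy: the correction amounts to -5.1 kcal/mol.

89 of this class's steps give a median correction of -5.0 kcal/mol; their middle four fifths span -5.6 kcal/mol to -4.2 kcal/mol; the step told here lies inside that range.

On a further step of the class take 5.0 kcal/mol off the electronic barrier and keep a margin of 0.8 kcal/mol: that held in at least four of five counted steps.

Here: 69.5 kcal/mol with the median correction, 69.4 kcal/mol by the calculation: 0.1 kcal/mol apart, inside the margin.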